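`[cH:2]1[c:9](-[c:6]2[c:4]([CH3:5])cc[s:8]2)[n:1](C[CH2:7]Nc2c3ccc(Cl)cc3ncc2)cn1`

A quinoline with chlorine on its carbocyclic ring carries an amino nitrogen on its pyridine ring, and from that nitrogen a chain of methylene units runs to N1 of an imidazole ring. C9 of this imidazole is bonded directly to C6 of a thiophene ring, whose neighbouring carbon C4 carries a methyl group. The whole is drawn here: `[cH:2]1[c:9](-[c:6]2[c:4]([CH3:5])cc[s:8]2)[n:1](C[CH2:7]Nc2c3ccc(Cl)cc3ncc2)cn1`. Both geometries and energies were produced by OrbMol v2 (a neural network potential). The motion concerns C6-C9, the single link between the thiophene and the imidazole, while the quinoline and its chain ride along at N1. Start and end are drawn alike, and no bond forms or breaks. The step is the passage of two joined aromatic rings through a common plane. The case turns on the substituents that flank this link. Next to the axis, S8 is bare, C4 bears a methyl group, C2 bears a hydrogen and N1 bears a methylene carbon. The drawing leaves several matters open. Which atoms meet on each edge as the rings pass? How far does the turning go at the top? What does the passage cost, and does the molecule return to the same energy? In the flat form C4 lines up with C2, and S8 with N1. That pairing defines the path discussed here. A second flat form, C4 beside N1, was left out. Three points mark the path, and the geometry comes first. At the top the twist of one ring against the other comes to 19°; it is about 35° at the outset and about 60° at the finish. At the top the torsion C4-C6-C9-N1 comes to 160°. On the edge where C4 faces C2, the closest contact at the top is H5···H2 at 2.24 Å. On the opposite edge attention passes to the chain, where H7 sits on the carbon bonded to the amino nitrogen. At the top, where S8 meets N1, S8···H7 is down to 2.61 Å. The angle S8-C6-C9 reads 123° at the top, against 122° at the outset and 120° at the finish. C6-C9 keeps the value 1.46 Å from start to end. The energies come from the same calculation. The potential mimics ωB97M-V/def2-TZVPD. One convention governs the figures that follow. The scale is gas-phase electronic energy, from the starting minimum, unless noted. The passage requires a climb of 5.3 kcal/mol in electronic energy to the saddle point and a barrier of 6.5 kcal/mol in free energy at 298 K, Grimme's treatment of low modes. One initial conformer underlies the barrier. The end lies at 0.4 kcal/mol in electronic energy against the start, which counts as level. The free energy of the step at 298 K comes to 0.2 kcal/mol.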